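`C/[CH:2]=[CH:8]\[CH2:3][O:4]/[CH:1]=[CH:5]/Cc1ccccc1`

How high is the barrier of the step below, and what does that number depend on?

A methyl group sits on C2 and a benzyl group sits on C5, while O4 links C1 to the methylene carbon C3. The reaction as drawn is `C/[CH:2]=[CH:8]\[CH2:3][O:4]/[CH:1]=[CH:5]/Cc1ccccc1>>C[C@@H:2]([CH:8]=[CH2:3])[C@H:5](Cc1ccccc1)[CH:1]=[O:4]`. As drawn, from left to right, this step is a Claisen-type [3,3]-sigmatropic rearrangement of an allyl vinyl or allyl aryl ether, sulfide or amine. C5-C2 forms and O4-C3 breaks. C1-O4 rises to a double bond, C3-C8 rises to a double bond, C5-C1 drops to a single bond and C8-C2 drops to a single bond. The ring of the transition state holds six atoms in the chair shape.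

The forecaster reasoned that the cis double bond would force the methyl group on C2 into a pseudoaxial place at some cost. It thought that the benzyl group on C5 would sit pseudoequatorial and cost little. The forecaster expected both alkyl groups to give slight electronic help, but it judged that the axial penalty would offset this help. The forecaster assumed that an extended lowest conformer would have to fold into the chair, and it concluded that the barrier should lie somewhat above that of the bare parent system. For the reaction energy, the forecaster argued that the new carbonyl would be strongly favourable. It thought that the new bond between two secondary carbons would be a bit weaker and that the terminal alkene would cost a little, yet it expected a clearly downhill step.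

The setting, unless another is named: electronic energy, ωB97M-V/def2-TZVP//B3LYP-D3(BJ)/def2-SVP, the gas phase, with a barrier measured from the reactant at its lowest located minimum.

Bare electronic energy is the starting kind: the calculation arrives at a barrier that comes to 32.3 kcal/mol in electronic energy above the reactant at its lowest located minimum at ωB97M-V/def2-TZVP//B3LYP-D3(BJ)/def2-SVP in the gas phase. The blind forecast of 29.0 kcal/mol for the barrier in electronic energy above the reactant at its lowest located minimum at ωB97M-V/def2-TZVP//B3LYP-D3(BJ)/def2-SVP in the gas phase proved 3.3 kcal/mol too low. With zero-point energy included, the step has a barrier that comes to 30.9 kcal/mol in electronic energy with zero-point energy above the reactant at its lowest located minimum at ωB97M-V/def2-TZVP//B3LYP-D3(BJ)/def2-SVP in the gas phase.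

The enthalpy of activation is the enthalpy of the saddle point counted from that of the reactant, which means electronic energy plus zero-point energy and thermal terms. For this kind of energy, the step shows a barrier that comes to 30.4 kcal/mol in enthalpy above the reactant at its lowest located minimum at ωB97M-V/def2-TZVP//B3LYP-D3(BJ)/def2-SVP in the gas phase. The harmonic treatment yields a barrier that comes to 33.0 kcal/mol in free energy (harmonic, 1 atm) above the reactant at its lowest located minimum at ωB97M-V/def2-TZVP//B3LYP-D3(BJ)/def2-SVP in the gas phase. The other standard state gives a barrier that comes to 33.0 kcal/mol in free energy (harmonic, 1 M) above the reactant at its lowest located minimum at ωB97M-V/def2-TZVP//B3LYP-D3(BJ)/def2-SVP in the gas phase. Treating the low modes after Grimme leads to a barrier that comes to 32.2 kcal/mol in free energy (low modes after Grimme, 1 atm) above the reactant at its lowest located minimum at ωB97M-V/def2-TZVP//B3LYP-D3(BJ)/def2-SVP in the gas phase. Its counterpart for the other standard state is a barrier that comes to 32.2 kcal/mol in free energy (low modes after Grimme, 1 M) above the reactant at its lowest located minimum at ωB97M-V/def2-TZVP//B3LYP-D3(BJ)/def2-SVP in the gas phase.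

Every barrier so far counts from the reactant at its lowest located minimum. The minimum at the reactant end of the path is a starting point of its own, and from there the calculation has a barrier that comes to 30.6 kcal/mol in electronic energy above the minimum at the reactant end of the path at ωB97M-V/def2-TZVP//B3LYP-D3(BJ)/def2-SVP in the gas phase.

The step leads to the aldehyde `C=C[C@H](C)[C@@H](C=O)Cc1ccccc1`. The path has a reaction energy that comes to -16.1 kcal/mol in electronic energy between the minima at the two ends of the path at ωB97M-V/def2-TZVP//B3LYP-D3(BJ)/def2-SVP in the gas phase. The same path shows a reaction energy that comes to -14.2 kcal/mol in electronic energy between the minima at the two ends of the path at B3LYP-D3(BJ)/def2-SVP in the gas phase. The step has a reaction energy that comes to -16.7 kcal/mol in electronic energy between the reactant and the product, each at its lowest located minimum at ωB97M-V/def2-TZVP//B3LYP-D3(BJ)/def2-SVP in the gas phase. The blind forecast of -18.0 kcal/mol for the reaction energy in electronic energy between the reactant and the product, each at its lowest located minimum at ωB97M-V/def2-TZVP//B3LYP-D3(BJ)/def2-SVP in the gas phase proved 1.3 kcal/mol too low, which counts as a hit.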